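Which bonds have to be made and broken in `C[Se][CH:6]=[CH2:3].C[C:1](=[O:5])[O:8][OH:4]>>C[Se][C@@H:6]1[CH2:3][O:4]1.C[C:1]([OH:5])=[O:8]`?

As drawn, from left to right, this step is an epoxidation of an alkene by a peracid (the Prilezhaev reaction).

Three bonds form: C3-O4, C6-O4 and H4-O5. Two bonds break: O4-H4 and O4-O8. Three others change order between the two sides of the arrow: C3-C6 drops to a single bond, C1-O5 drops to a single bond and O8-C1 rises to a double bond.

Which molecule brings which atoms? The alkene is `C[Se][CH:6]=[CH2:3]`, methyl vinyl selenide, and it brings C3 and C6, joined by the double bond. The peracid is `C[C:1](=[O:5])[O:8][OH:4]`, peracetic acid, and it brings the chain of atoms O5, C1, O8, O4 and H4.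

What sits on the reacting atoms? C3 is a methylene end: it bears two hydrogens and nothing else besides C6. C6 bears one hydrogen and a selenium atom, and that selenium bears a methyl group, so the alkene carries a methylselanyl group directly on one of its two carbons. On the peracid side, C1 bears a methyl group, and O4 bears only H4 besides O8.

Where does O4 end up? O4 starts with two bonds, to O8 and to H4, and it ends with two different ones, to C3 and to C6. The product that holds it is `C[Se][C@@H:6]1[CH2:3][O:4]1`, an epoxide. This epoxide has a three-membered ring. C6 keeps its hydrogen and the methylselanyl group, and in the product it bears four different groups, drawn with one defined configuration. C3 is a ring methylene.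

What becomes of the rest of the peracid? It leaves as `C[C:1]([OH:5])=[O:8]`, acetic acid. The former H4 now sits on O5, and C1 keeps its methyl group. The two oxygens on C1 have traded roles: O5, the doubly bonded oxygen of the peracid, is the hydroxyl oxygen of the acid, while O8, which was bonded to O4 in the peroxide link, is now the doubly bonded oxygen.

What stays untouched? The selenium keeps its two bonds to carbon, and both methyl groups stay as they are. All eight changes fall on the atoms C1, C3, C6, O4, O5, O8 and H4, and all of them belong to this one step.

Energies are electronic, at B3LYP-D3(BJ)/def2-SVP in the gas phase, counted from the complex of the two partners; how far a bond has come means the share made of its change in Wiberg bond order between the path's two ends. The step has a barrier of 18.0 kcal/mol and a reaction energy of -50.8 kcal/mol. The saddle point in numbers: C3-O4 1.95 Å (bond order 0.38), C6-O4 2.45 Å (bond order 0.14), H4-O5 1.70 Å (bond order 0.12), O4-H4 1.00 Å (bond order 0.74) and O4-O8 1.83 Å (bond order 0.51).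

24%: so far, on the mean, the several forming and breaking bonds have come at the saddle point; over 120 steps of the class, computed alike, the median is 28%, and the middle eight tenths run from 23% to 32%: this step lies at the lower edge of that span. Of these steps the half with a reaction energy of -52.6 kcal/mol or under has its saddle points at a median of 27%, the other half at 29%: in this class the bonds have come less far at the saddle points of the more downhill steps; this step is of the less downhill half. Beside two other classes computed alike, from the most downhill on, each with its median reaction energy and the median of how far the bonds have come at its saddle points: this step's class, 120 steps: -52.6 kcal/mol, 28%; a 1,3-dipolar cycloaddition of an azimine to an alkene, 45 steps: -26.9 kcal/mol, 39%; a loss of dinitrogen from a 2,5-disubstituted tetrazole to a nitrile imine, 74 steps: +20.4 kcal/mol, 68%.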